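Start with what sits on the reacting carbons. The diene `C[C:5]1=[CH:1]C[CH:7]=[CH:8]1` is a five-membered ring with a methyl group on C5, the carbon next to the terminus C1; the other terminus, C7, has only hydrogen and the ring methylene beside it. The alkene `N#C/[CH:3]=[CH:4]/Cl` carries a cyano group on C3 and a chlorine on C4. In the product `C[C:5]1=[CH:8][C@H:7]2C[C@@H:1]1[C@@H:3](C#N)[C@@H:4]2Cl` C1-C3 forms and C7-C4 forms, while C5-C8 rises to a double bond and C1-C5, C7-C8 and C3-C4 drop to single bonds.

The forecaster reasoned that the methyl group makes the diene electron-rich and that the cyano group makes the alkene electron-poor. It reasoned that the ring locks the diene in its reactive arrangement, so the barrier should be low for a cycloaddition. For the reaction energy, the forecaster argued that trading two pi bonds for two sigma bonds should release a good deal of energy, and it thought that the two substituents on the new saturated carbons would change this only slightly.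

Now the energies need a convention: what follows is electronic energy at ωB97M-V/def2-TZVP on geometries from B3LYP-D3(BJ)/def2-SVP in the gas phase wherever nothing else is named, with each barrier counted from the separated molecules. For the endo saddle point, whose reacting atoms form a ring of six, the calculation finds a barrier of 14.4 kcal/mol in electronic energy above the separated molecules at ωB97M-V/def2-TZVP//B3LYP-D3(BJ)/def2-SVP in the gas phase. The blind forecast of 15.0 kcal/mol for the barrier in electronic energy above the separated molecules at ωB97M-V/def2-TZVP//B3LYP-D3(BJ)/def2-SVP in the gas phase was 0.6 kcal/mol too high, which counts as a hit. On the energy of the whole step: the blind forecast of -30.0 kcal/mol for the reaction energy in electronic energy between the separate, relaxed molecules of the two sides at ωB97M-V/def2-TZVP//B3LYP-D3(BJ)/def2-SVP in the gas phase was 5.1 kcal/mol too high.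

That same saddle point can be quoted in other kinds of energy. With vibrations at rest included, going from electronic energy to electronic energy with zero-point energy at B3LYP-D3(BJ)/def2-SVP in the gas phase raises the barrier, counted from the separated molecules, by 1.9 kcal/mol. The enthalpy of activation is the heat content of the transition state minus that of the starting materials, thermal energy included. Here going from electronic energy to enthalpy at B3LYP-D3(BJ)/def2-SVP in the gas phase raises the barrier, counted from the separated molecules, by 1.1 kcal/mol. The free energy comes next, and the computed value is a barrier of 29.9 kcal/mol in free energy (low modes after Grimme, 1 atm) above the separated molecules at ωB97M-V/def2-TZVP//B3LYP-D3(BJ)/def2-SVP in the gas phase. Changing the standard state leaves a barrier of 28.0 kcal/mol in free energy (low modes after Grimme, 1 M) above the separated molecules at ωB97M-V/def2-TZVP//B3LYP-D3(BJ)/def2-SVP in the gas phase.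

The other choice is the starting point of the count. The two partners form a complex on their approach, and from there the climb is a barrier of 20.2 kcal/mol in electronic energy above the complex of the two partners at ωB97M-V/def2-TZVP//B3LYP-D3(BJ)/def2-SVP in the gas phase. At the level of the geometries, counted from the complex of the two partners the barrier in electronic energy at B3LYP-D3(BJ)/def2-SVP in the gas phase is 8.0 kcal/mol higher than counted from the separated molecules. One caution: in a basis of this size each partner borrows the other's basis functions once the two are close, which lowers the complex and the transition state by a few kcal/mol against the separated molecules (basis-set superposition).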